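`CC(=O)[c:11]1[n:4][n:7][cH:6][n:8][n:9]1.[CH:2]#[CH:5]`

I start with what is drawn. The larger reactant is a ring of six atoms. Going round it I meet C11, N4, N7, C6, N8 and N9. An acetyl group sits on C11. C6 carries one hydrogen and nothing else. The other reactant is acetylene, with C2 and C5, each bearing one hydrogen. I write the step down: `CC(=O)[c:11]1[n:4][n:7][cH:6][n:8][n:9]1.[CH:2]#[CH:5]>>CC(=O)[C@:11]12[N:4]=[N:7][C@H:6]([N:8]=[N:9]1)[CH:5]=[CH:2]2`. As drawn, from left to right, this step is a Diels-Alder reaction of an azine with an alkyne.

Two bonds form: C11-C2 and C6-C5. C11-N4, C11-N9, N7-C6 and N8-C6 drop to single bonds. N4-N7 and N9-N8 rise to double bonds. C2-C5 is drawn triple on the left and double on the right. I commit to that list.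

Now, what would one expect from these structures? The forecaster reasoned that no bond would break, so one transition state should link the complex to the bicyclic product. The path should then run in one stage. The forecaster thought that the acetyl group would help the attack on the ring. It reasoned that acetylene would be a poor partner. The forecaster judged that these two effects would pull against each other in the barrier. The forecaster expected the product to lie far below the reactants, so the transition state should come early. The forecaster reasoned that the acetyl group would pull electron density from C11 and that C6 would be easier to reach. It concluded that C6-C5 would change earlier and that C11-C2 would lag within the same descent.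

Now I follow the path in the calculation. The level is B3LYP-D3(BJ)/def2-SVP in the gas phase, the energies are given in electronic energy and a barrier is counted from the complex of the two partners, unless something else is named. Bond orders are Wiberg bond orders in the IAO basis. The overall shape comes next: the blind forecast that the path would run in one stage holds: the path runs in one stage.

I put my eye on C11-C2 and C6-C5 near the start of the stretch. At 1% of the stretch of the path in which the bonds change, the electronic energy at B3LYP-D3(BJ)/def2-SVP in the gas phase is 7.8 kcal/mol above the complex of the two partners, with C11-C2 at 2.60 Å (bond order 0.06), C6-C5 at 2.66 Å (0.06).

Where does the transition state lie? The transition state is reached at 42% of the stretch of the path in which the bonds change.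

I read C11-C2 and C6-C5 again at that spot. At 42% of the stretch of the path in which the bonds change, the electronic energy at B3LYP-D3(BJ)/def2-SVP in the gas phase is 16.5 kcal/mol above the complex of the two partners, with C11-C2 at 2.17 Å (bond order 0.31), C6-C5 at 2.20 Å (0.31). The path goes on beyond the point at 42% of that stretch: the energy there is still 56.3 kcal/mol above the minimum at the product end of the path. The calculation gives a reaction energy that comes to -39.8 kcal/mol between the minima at the two ends of the path, in electronic energy at B3LYP-D3(BJ)/def2-SVP in the gas phase.

How high is the climb? It comes out as a 19.3 kcal/mol barrier above the complex of the two partners, in electronic energy at ωB97M-V/def2-TZVP//B3LYP-D3(BJ)/def2-SVP in the gas phase. Beside it stands a 16.5 kcal/mol barrier above the complex of the two partners, in electronic energy at B3LYP-D3(BJ)/def2-SVP in the gas phase. The blind forecast of 17.0 kcal/mol for the barrier in electronic energy above the complex of the two partners at B3LYP-D3(BJ)/def2-SVP in the gas phase was 0.5 kcal/mol too high, which counts as a hit.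

Do the two new bonds change together or one after the other? The blind forecast that C6-C5 would change before C11-C2 along the path does not hold: along the path C6-C5 and C11-C2 change together.

One thing remains for me, the position by bond change: the blind forecast that the transition state would be early holds: judged by how far the bond changes have come at the transition state, 29% on average (under 40% early, over 60% late), the transition state is early; the per cent of the stretch says where it lies on the way, which is another measure.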